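What has to be made and broken to get from one side to the other of `c1coc([N+:2]#[C-:6])c1.CS[c:1]1[n:7][n:9][c:4](SC)[n:10][n:3]1>>CS[C@@:1]12[C:6](=[N:2]c3ccco3)[C@@:4](SC)([N:9]=[N:7]1)[N:10]=[N:3]2`? Reading the drawing, two bonds form, C6-C1 and C6-C4, and both start from one atom, the terminal carbon C6 of the isocyanide. C1 and C4 lie across the six-membered ring of the second molecule from each other, and each carries a methylthio group. Is anything in that ring cut? The drawing says no: its six atoms stay linked, and C6 bridges them. What changes is the bonding inside the ring. C1-N3, C1-N7, N10-C4 and C4-N9 each drops to a single bond, and N3-N10 and N9-N7 each rises to a double bond. C6-N2, drawn triple on the left, is drawn double on the right. As drawn, from left to right, this step is a [4+1] cycloaddition of an isocyanide to a 1,2,4,5-tetrazine.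

What has to be known about the energy of this step? A barrier is always a barrier at some level, so the level comes next. The saddle point and the minima on both sides were optimised at B3LYP-D3(BJ)/def2-SVP, and M06-2X/6-311+G(d,p) and ωB97X-D/def2-TZVP are single points on those geometries. Here the level is B3LYP-D3(BJ)/def2-SVP in the gas phase, energies are told in electronic energy and a barrier is measured from the separated molecules, save where something else is named.

What does going to each of the two single-point levels do to the barrier, and in which direction? In the calculation, from B3LYP-D3(BJ)/def2-SVP to M06-2X/6-311+G(d,p)//B3LYP-D3(BJ)/def2-SVP the barrier, counted from the separated molecules, rises by 2.3 kcal/mol; both barriers are in electronic energy in the gas phase. Computed in the same way, from B3LYP-D3(BJ)/def2-SVP to ωB97X-D/def2-TZVP//B3LYP-D3(BJ)/def2-SVP the barrier, counted from the separated molecules, rises by 6.2 kcal/mol; both barriers are in electronic energy in the gas phase.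

A shift alone leaves open where the barrier stands. How high is the saddle point at each level? As computed, keeping the structures of the saddle point and of the minima on both sides as B3LYP-D3(BJ)/def2-SVP gave them, the barrier in electronic energy above the separated molecules in the gas phase is 15.3 kcal/mol at B3LYP-D3(BJ)/def2-SVP, 17.6 kcal/mol at M06-2X/6-311+G(d,p) and 21.5 kcal/mol at ωB97X-D/def2-TZVP.

One question remains: how do the two ends of the step stand against each other at these levels? The calculation arrives at a reaction energy that comes to -3.2 kcal/mol in electronic energy between the separate, relaxed molecules of the two sides at B3LYP-D3(BJ)/def2-SVP in the gas phase. Next comes a reaction energy that comes to -4.1 kcal/mol in electronic energy between the separate, relaxed molecules of the two sides at M06-2X/6-311+G(d,p)//B3LYP-D3(BJ)/def2-SVP in the gas phase. The third figure is a reaction energy that comes to -1.6 kcal/mol in electronic energy between the separate, relaxed molecules of the two sides at ωB97X-D/def2-TZVP//B3LYP-D3(BJ)/def2-SVP in the gas phase.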